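The question is how the step `CS[C:9](=[S:6])[O:2][C:5]1(C(F)F)CCC[CH2:7]1>>CS[C:9]([SH:6])=[O:2].FC(F)[C:5]1=[CH:7]CCC1` runs: which bonds change, in which sequence, and how high the barrier stands.

C5 is a ring carbon of a five-membered ring; it carries the difluoromethyl group and the oxygen O2, and it bears no hydrogen. Its ring neighbour C7 carries H7 and one further hydrogen. O2 is joined to C9, and C9 bears the thione sulfur S6 and the methylthio group. Through C9, O2, C5 and C7 the sulfur S6 is linked to H7, and at the transition state the reacting atoms form a ring of six atoms. The drawn structures fix the main changes: H7-S6 forms, H7-C7 breaks and C5-O2 breaks. On the way C7-C5 rises to a double bond, O2-C9 rises to a double bond and C9-S6 drops to a single bond.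

As drawn, from left to right, this step is a Chugaev elimination.

The forecaster reasoned that incipient positive character at C5 would weaken C5-O2. It thought that the two ring carbons on C5 would stabilize this character, and that the difluoromethyl group would counteract them slightly. It reasoned that this character at C5 would activate H7, so C5-O2 should stretch first and H7-S6 should form later. The forecaster expected all of this in a single concerted stage through one transition state. It judged that the transition state would be central. The forecaster judged the height of the barrier from the tertiary centre and its mildly deactivating fluorinated group.

For the numbers along the path, the level is B3LYP-D3(BJ)/def2-SVP in the gas phase, the energies are given in electronic energy and a barrier is counted from the minimum at the reactant end of the path, unless something else is named. The charges are IAO charges and the bond orders are of Wiberg's kind, in the IAO basis. The atoms to watch are H7, S6, C5 and O2: the point at 2% of the stretch of the path in which the bonds change has an electronic energy at B3LYP-D3(BJ)/def2-SVP in the gas phase of 11.6 kcal/mol above the minimum at the reactant end of the path, with 2.30 Å for H7-S6 (bond order 0.04), 1.09 Å for H7-C7 (0.90), 1.59 Å for C5-O2 (0.78).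

Where does the transition state lie? The transition state lies at 55% of the stretch of the path in which the bonds change. The bonds at H7 and at C5 are the ones to read: the point at 55% of the stretch of the path in which the bonds change has an electronic energy at B3LYP-D3(BJ)/def2-SVP in the gas phase of 27.6 kcal/mol above the minimum at the reactant end of the path, with 1.83 Å for H7-S6 (bond order 0.30), 1.22 Å for H7-C7 (0.60), 2.13 Å for C5-O2 (0.25). C5-O2 is further along than H7-S6 at the transition state, and at the transition state, H7-C7 is less advanced than C5-O2. As for position, the blind forecast that the transition state would be central holds: judged by how far the bond changes have come at the transition state, 46% on average (under 40% early, over 60% late), the transition state is central; the per cent of the stretch says where it lies on the way, which is another measure.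

Do the bonds change in sequence? The blind forecast that C5-O2 would change before H7-S6 along the path holds: along the path H7-S6 lags behind C5-O2. C5-O2 is half changed at 39% of the stretch of the path in which the bonds change, and H7-S6 is half changed at 64% of that stretch. Along the path C5-O2 changes before H7-C7. The blind forecast that the path would run in one stage holds: the path runs in one stage.

How high is the barrier? The calculation gives a barrier that comes to 33.8 kcal/mol in electronic energy above the minimum at the reactant end of the path at ωB97M-V/def2-TZVP//B3LYP-D3(BJ)/def2-SVP in the gas phase. Beside it stands a barrier that comes to 27.6 kcal/mol in electronic energy above the minimum at the reactant end of the path at B3LYP-D3(BJ)/def2-SVP in the gas phase. The blind forecast of 34.0 kcal/mol for the barrier in electronic energy above the minimum at the reactant end of the path at B3LYP-D3(BJ)/def2-SVP in the gas phase turned out 6.4 kcal/mol too high.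

The point at 55% of the stretch of the path in which the bonds change is not the path's end: its energy stands 26.6 kcal/mol above the minimum at the product end of the path. The step has a 1.0 kcal/mol reaction energy in electronic energy between the minima at the two ends of the path at B3LYP-D3(BJ)/def2-SVP in the gas phase.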